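Look at what the drawing gives you: `Brc1ccc([S@:2]([S:8][CH3:5])=[O:4])cc1>>[CH2:5]=[S:8].Brc1ccc([S:2][OH:4])cc1`. The methyl carbon C5 sits on S8, S8 sits on S2, and S2 carries O4 and the 4-bromophenyl ring. Now take the other member, `[CH3:5][S:8][S@:2](=[O:4])C1CCCC1`. The ring on S2 is a cyclopentyl ring here, and the rest of the molecule stays as drawn. The one change therefore stands directly on S2, an atom that loses a bond. What has to happen in the step? H5-O4 forms, H5-C5 breaks and S8-S2 breaks, C5-S8 rises to a double bond, and S2-O4 drops to a single bond. C5 and S8 end up in `C=S`, and the other side of the reaction is `OSc1ccc(Br)cc1`.

What would you expect from the structures alone? The forecaster reasoned that S2 would take on some negative character while the sulfur-sulfur bond stretched. A bromine-bearing aryl group should stabilize that charge and should weaken the sulfur-sulfur bond from the start. The cyclopentyl group was thought to push electron density toward S2 and to strengthen the bond that must break. The forecaster expected a more basic O4 in that member to help the hydrogen transfer, but it judged this effect secondary. The forecaster concluded that the 4-bromophenyl member would have the lower barrier and guessed a definite gap between the two.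

The level is ωB97M-V/def2-TZVP//B3LYP-D3(BJ)/def2-SVP in the gas phase, the energies are given in electronic energy and a barrier is counted from the reactant at its lowest located minimum, unless something else is named. On the pair of barriers, the blind forecast that the 4-bromophenyl member would have the lower barrier does not hold: the barrier in electronic energy above the reactant at its lowest located minimum at ωB97M-V/def2-TZVP//B3LYP-D3(BJ)/def2-SVP in the gas phase for the 4-bromophenyl member, 29.9 kcal/mol, is higher than that for the cyclopentyl member, 28.7 kcal/mol. The blind forecast of 2.0 kcal/mol for the gap by which the 4-bromophenyl member would lie below the other, both barriers taken in electronic energy above the reactant at its lowest located minimum at ωB97M-V/def2-TZVP//B3LYP-D3(BJ)/def2-SVP in the gas phase, came out 3.2 kcal/mol too large. The barrier in electronic energy above the reactant at its lowest located minimum at ωB97M-V/def2-TZVP//B3LYP-D3(BJ)/def2-SVP in the gas phase of the cyclopentyl member lies 1.2 kcal/mol below that of the 4-bromophenyl member.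

Now you open up the two transition states. By bond order is meant the Wiberg bond order in the IAO basis, by charge the IAO charge, at B3LYP-D3(BJ)/def2-SVP. Begin at S2, the atom that bears the group: there the charge on S2 at the transition state of the 4-bromophenyl member, 0.70 e, is more positive than that at the transition state of the cyclopentyl member, 0.65 e. And the rest of the reacting atoms, with the bonds between them? The two members are about the same in the H5-O4 distance, the H5-C5 distance, the S8-S2 distance, the charge on H5, the charge on C5, the charge on S8 and the charge on O4, all at the transition state.

How evenly do the bonds change in each member? H5-O4, H5-C5 and S8-S2 are about equally far along at the transition state of the 4-bromophenyl member. Turn to the cyclopentyl ring, and you read that H5-O4 and S8-S2 are about equally far along at the transition state of the cyclopentyl member, and that H5-C5 and H5-O4 are about equally far along at the transition state of the cyclopentyl member. Where on the path do you stand at that point? The transition state is central in both members.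

And where does the step end? The reaction energy in electronic energy between the separate, relaxed molecules of the two sides at ωB97M-V/def2-TZVP//B3LYP-D3(BJ)/def2-SVP in the gas phase for the 4-bromophenyl member, 26.1 kcal/mol, and that for the cyclopentyl member, 26.9 kcal/mol, are about the same.

One last question for you: how far does all this hang on the method? The barrier in electronic energy above the reactant at its lowest located minimum at B3LYP-D3(BJ)/def2-SVP in the gas phase for the 4-bromophenyl member, 18.3 kcal/mol, and that for the cyclopentyl member, 18.1 kcal/mol, are about the same.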